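`CC[C:6]1=[C:3](OC)[CH2:8][O:2][C:5](=O)[CH2:9]1>>CC[C:6]([C:3](OC)=[CH2:8])=[CH2:9].O=[C:5]=[O:2]`

`CO[C:3]1=[C:6](F)[CH2:9][C:5](=O)[O:2][CH2:8]1>>CO[C:3]([C:6](F)=[CH2:9])=[CH2:8].O=[C:5]=[O:2]`

Taken from left to right as drawn, each of the two reactions is a retro-hetero-Diels-Alder loss of carbon dioxide from a 3,6-dihydro-2-pyranone to a diene.

The single change between the two structures is the group on C6: an ethyl group in the ethyl member, a fluorine atom in the fluoro member. The left-hand side of each reaction is one molecule, a six-membered ring of five carbon atoms and one oxygen atom. The ring runs C6, C3, C8, O2, C5, C9 and carries a carbonyl oxygen on C5. The right-hand side is two molecules: carbon dioxide, made up of C5, O2 and that carbonyl oxygen, and an open-chain diene with the carbon sequence C8, C3, C6, C9. Two bonds break, C9-C5 and C8-O2. C9-C6, C3-C8 and O2-C5 each rise to a double bond, and C6-C3 drops to a single bond. The changed group sits directly on C6 on both sides, and C6 is itself an atom whose bonds change. On the left-hand side C6 is a ring atom next to C9, one end of a bond that is gone on the right. On the right-hand side C6 is an inner carbon of the diene, with C9 as its methylene end.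

Two reaction energies within 1.0 kcal/mol of each other are too close to call; otherwise the more negative one is named as the lower; the structures of reactants and products were optimised once, at B3LYP-D3(BJ)/def2-SVP, and both levels use them; a reaction energy is, for both members, the difference between the separate, relaxed molecules of the two sides, left-hand side subtracted from right-hand side; only the level changes; the reaction energies stay electronic and in the gas phase.

For the reaction energy at B3LYP-D3(BJ)/def2-SVP the calculation returns -1.3 kcal/mol for the ethyl member and -4.1 kcal/mol for the fluoro member; the two differ by 2.8 kcal/mol, with the fluoro member the lower.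

At ωB97M-V/def2-TZVP the reaction energy of the ethyl member is -2.3 kcal/mol and that of the fluoro member -5.3 kcal/mol: the fluoro member is lower in reaction energy by 3.0 kcal/mol.

The difference, the fluoro member's reaction energy less the ethyl member's, is itself a reaction energy: that of a formal exchange, the fluoro member's reaction run forwards and the ethyl member's run backwards.

Putting ωB97M-V/def2-TZVP in place of B3LYP-D3(BJ)/def2-SVP shifts the ethyl member's reaction energy by -1.0 kcal/mol and the fluoro member's by -1.2 kcal/mol; that takes the difference from -2.8 kcal/mol to -3.0 kcal/mol: a change of 0.2 kcal/mol.

From 307 reactions of this class 388 pairs were formed and counted: one reaction energy shifts by 1.3 kcal/mol and a pair's difference by 0.4 kcal/mol (median sizes); in eight pairs out of ten the difference changes by 1.3 kcal/mol at most; ranking is possible at B3LYP-D3(BJ)/def2-SVP for 286 pairs: at ωB97M-V/def2-TZVP the ranking comes out the same in 255, opposite in none, too close to call in 31; this pair is one of the pairs counted for the class.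

For a pair of the class that was not counted, no correction is applied: the difference at B3LYP-D3(BJ)/def2-SVP is taken over at ωB97M-V/def2-TZVP, and eight times out of ten that misses by 1.3 kcal/mol or less; the lower member stays the lower in 255 of 286 pairs that can be ranked; one reaction energy alone shifts by 1.3 kcal/mol in the median, at least double the 0.4 kcal/mol of a difference; the accuracy of either level is not what these counts test.

This pair: a change of 0.2 kcal/mol in the difference, within the 1.3 kcal/mol that covers eight pairs in ten; the ranking is the same both times: the fluoro member lies lower at B3LYP-D3(BJ)/def2-SVP and at ωB97M-V/def2-TZVP.

How often such an estimate holds was counted on some computed cases of the class; for further cases it may hold less often.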